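The question is which bonds change in the step `CCO[C:6]1=[CH:4][C:8](=O)[C@@H:3]1F>>CCO/[C:6]([CH:4]=[C:8]=O)=[CH:3]/F`, and how its two sides compare in the calculation. The answer starts at the reacting atoms of `CCO[C:6]1=[CH:4][C:8](=O)[C@@H:3]1F`: C6 bears the ethoxy group, C3 bears a fluorine and a hydrogen, C8 bears the carbonyl oxygen, and C4 bears a hydrogen. As drawn, from left to right, this step is an electrocyclic ring opening of a cyclobutenone to a vinylketene. The reactant is one molecule with a four-membered ring, which holds a carbon-carbon double bond and a ketone carbonyl. The product `CCO/[C:6]([CH:4]=[C:8]=O)=[CH:3]/F` is one open-chain molecule with no ring. C8-C3 breaks, and the ring opens there. C8-C4 rises to a double bond, so C8 now carries two double bonds, one to C4 and one to its oxygen, as the ketene unit. C6-C3 rises to a double bond, which makes a new alkene. C4-C6 drops to a single bond, and it links the ketene unit to that alkene. Throughout this class one molecule becomes another; the level is B3LYP-D3(BJ)/def2-SVP in the gas phase, for geometries and harmonic frequencies too; both reaction energies are taken between the reactant and the product, each at its lowest located minimum, the reactant side's energy being taken off the product side's; each species counts as an ideal gas at 1 atm, 298.15 K. For this step the calculation gives a reaction energy of 1.8 kcal/mol in electronic energy and of 0.0 kcal/mol in free energy: its correction is -1.8 kcal/mol. The entropy term alone comes to -1.0 kcal/mol: as many molecules leave as entered, and what changes is mostly vibration; zero-point energy and thermal enthalpy make up the other -0.8 kcal/mol of the correction. Taking every class together, over 14,077 computed steps in which one molecule becomes another, none larger than 26 non-hydrogen atoms, 0.0 kcal/mol is the median correction, and from -1.7 kcal/mol to +2.8 kcal/mol lie four in five; so a step of no known class is estimated by its electronic reaction energy unchanged, with 2.8 kcal/mol as the margin. Within the class, over 919 counted steps, the correction has its median at -1.8 kcal/mol; -2.7 kcal/mol to -0.9 kcal/mol holds four of five; the step told here stands inside that range. The finer rule puts the reaction energy in free energy of a further step of the class at its electronic reaction energy less 1.8 kcal/mol, margin 0.9 kcal/mol (how far that range reaches from its median); neither margin says how accurate a reaction energy is at this level: each measures the spread of the correction. On this step the coarser rule adds nothing: 1.8 kcal/mol against 0.0 kcal/mol computed, 1.8 kcal/mol apart, inside the coarser rule's margin of 2.8 kcal/mol. With the class's median, 1.8 kcal/mol less 1.8 kcal/mol, the estimate for this step, 0.0 kcal/mol, meets the computed value to the tenth; of the two the class's rule lands nearer.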